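`Br[C:6]#[N+:5][O-:1].CC(=O)O[CH:2]=[C:3](C)C>>CC(=O)O[C@H:2]1[C:6](Br)=[N:5][O:1][C:3]1(C)C`

`Br[C:6]#[N+:5][O-:1].C[C:3](C)=[CH:2]C=O>>C[C:3]1(C)[O:1][N:5]=[C:6](Br)[C@H:2]1C=O`

One class holds both reactions shown: taken from left to right as drawn, either one is a 1,3-dipolar cycloaddition of a nitrile oxide to an alkene.

The same nitrile oxide stands on the left-hand side of the acetoxy member and of the formyl member: bromine on C6, C6 triply bonded to N5, and O1 on N5, with a positive formal charge on N5 and a negative one on O1. Beside it in each reaction stands an alkene whose double bond joins C2 and C3; C3 carries two methyl groups, and C2 carries one hydrogen and the group that differs. The right-hand side of each reaction is one molecule built on a ring of five atoms, running from O1 through N5, C6, C2 and C3 back to O1. Two bonds form, C6-C2 and O1-C3. C2-C3 drops to a single bond, and C6-N5, triple on the left, is double on the right, where N5 and O1 carry no formal charge. The one group changed is the group on C2: in the acetoxy member an acetoxy group, bound through its oxygen, and in the formyl member a formyl group, bound through its carbon. On the left-hand side this group stands on an alkene carbon, and on the right-hand side on the ring carbon between C6 and C3, directly on an atom whose bonds change.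

For both members the reaction energy is taken between the separate, relaxed molecules of the two sides, right-hand side less left-hand side; two reaction energies within 1.0 kcal/mol of each other are too close to call; otherwise the more negative one is named as the lower; reactants and products keep the structures optimised at B3LYP-D3(BJ)/def2-SVP, at whichever level their energy is computed; the four reaction energies are electronic energies, computed for the gas phase.

The reaction energies at B3LYP-D3(BJ)/def2-SVP are -51.2 kcal/mol (the acetoxy member) and -45.5 kcal/mol (the formyl member); the two differ by 5.7 kcal/mol, with the acetoxy member the lower.

At B3LYP-D3(BJ)/def2-TZVP the acetoxy member shows a reaction energy of -48.1 kcal/mol, the formyl member one of -43.1 kcal/mol, so that the acetoxy member lies 5.0 kcal/mol lower.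

The difference, the formyl member's reaction energy less the acetoxy member's, is what a formal exchange would cost or give: the formyl member's reaction forwards together with the acetoxy member's backwards.

As the level changes, the acetoxy member's reaction energy shifts by +3.1 kcal/mol, the formyl member's by +2.4 kcal/mol: the difference goes from +5.7 kcal/mol to +5.0 kcal/mol, a change of 0.7 kcal/mol.

In this class, where 935 pairs of 1,017 reactions are counted, by size, reaction energies shift by 4.4 kcal/mol in the median and differences change by 0.5 kcal/mol; eight in ten differences change by no more than 0.9 kcal/mol; for the 676 pairs that can be ranked at B3LYP-D3(BJ)/def2-SVP, the ranking at B3LYP-D3(BJ)/def2-TZVP is the same in 591, reversed in none and too close to call in 85; this pair is one of the pairs counted for the class.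

For one more pair from the class, the difference at B3LYP-D3(BJ)/def2-SVP serves as the estimate at B3LYP-D3(BJ)/def2-TZVP, to within 0.9 kcal/mol eight times out of ten; the lower member stays the lower in 591 of 676 pairs that can be ranked; single reaction energies are shifted at least twice as much, 4.4 kcal/mol against 0.5 kcal/mol in the median; the 0.9 kcal/mol reflects how the differences scatter, not how accurate either level is.

For this pair the rule is off by 0.7 kcal/mol, a miss within the 0.9 kcal/mol that covers eight pairs in ten; and the acetoxy member keeps the lower reaction energy from B3LYP-D3(BJ)/def2-SVP to B3LYP-D3(BJ)/def2-TZVP.

How often such an estimate holds was counted on some computed cases of the class; for further cases it may hold less often.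

B3LYP-D3(BJ)/def2-TZVP puts the reaction energies too high: on the same geometries ωB97M-V/def2-TZVP gives -59.7 kcal/mol for the acetoxy member and -55.3 kcal/mol for the formyl member.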